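Notes on `C[CH:1](C)[C:6](=O)[CH:2]=[CH2:8]>>C[CH:1](C)[CH2:8][CH:2]=[C:6]=O`. On seeing these structures, the forecaster thought of an alkyl shift across a conjugated enone. As drawn, C1 is the isopropyl carbon, bonded to the carbonyl carbon C6 in the reactant and to the end carbon C8 in the product. C1-C6 breaks and C1-C8 forms. C6-C2 rises to a double bond, C2-C8 drops to a single bond, and C6 keeps its double bond to oxygen, so the product carries a ketene group.

The forecaster pictured C1 passing across the three-carbon unit C6, C2, C8 while keeping partial bonding to both ends. It reasoned that such a shift should be intrinsically difficult, because the migrating carbon has neither a lone pair nor a pi bond of its own to lean on. It also expected a tight three-centre arrangement with diradical character. The forecaster reasoned that the two methyl groups on C1 would help that carbon tolerate partial positive or radical character. It argued that the carbonyl at C6 would help too, by delocalising the electron density left on the three-carbon unit as C1 detaches. The forecaster concluded that the barrier would still exceed those of hydrogen shifts and cycloadditions.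

For the geometry, C1 should sit roughly symmetrically between C6 and C8, and both partial bonds should be long and comparable. The forecaster assumed that the carbonyl carbon would hold the migrating group more tightly, which would leave C1-C6 slightly shorter than C1-C8. Bond breaking and bond making should be comparably advanced, and a central transition state should come with that.

Now the calculation, energies to begin with. For all of them, barriers are counted from the minimum at the reactant end of the path; unless something else is named they are given in electronic energy, in the gas phase, at ωB97M-V/def2-TZVP//B3LYP-D3(BJ)/def2-SVP. How high is the step? In the calculation, on the geometries optimised at B3LYP-D3(BJ)/def2-SVP, the saddle point's and those of the minima on both sides, the barrier in electronic energy above the minimum at the reactant end of the path in the gas phase comes to 86.8 kcal/mol at B3LYP-D3(BJ)/def2-SVP, 92.1 kcal/mol at M06-2X/def2-TZVP and 91.8 kcal/mol at ωB97M-V/def2-TZVP. The blind forecast of 49.0 kcal/mol for the barrier in electronic energy above the minimum at the reactant end of the path at ωB97M-V/def2-TZVP//B3LYP-D3(BJ)/def2-SVP in the gas phase came out 42.8 kcal/mol too low. Between the two ends of the path stands a reaction energy of 4.6 kcal/mol in electronic energy between the minima at the two ends of the path at ωB97M-V/def2-TZVP//B3LYP-D3(BJ)/def2-SVP in the gas phase.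

Next, the saddle point itself, which has a single imaginary frequency of 919i cm-1. Along the path the bonds change in one stage. Take the new bond to begin with: the product has C1-C8 at 1.54 Å at the product end of the path, and the optimised saddle point has C1-C8 at 2.28 Å at the transition state. The forecast of 2.25 Å for C1-C8 came out 0.03 Å too short, which counts as a hit. Now the bond that goes: the reactant has C1-C6 at 1.53 Å at the reactant end of the path, and the saddle point has C1-C6 at 2.19 Å at the transition state. The forecast of 2.15 Å for C1-C6 came out 0.04 Å too short, which counts as a hit. The motion across the barrier can be split between these two bonds. Of the stretching of the two forming and breaking bonds in the imaginary mode, C1-C8 makes up 35%.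

Then the electrons, with the definitions noted once: charges are IAO charges and bond orders are Wiberg bond orders in the IAO basis, at B3LYP-D3(BJ)/def2-SVP. On the migrating carbon the calculation has a charge of -0.13 e on C1 at the reactant end of the path, set beside a charge of -0.18 e on C1 at the transition state. The end carbon carries a charge of -0.25 e on C8 at the reactant end of the path, set beside a charge of -0.14 e on C8 at the transition state. The carbonyl carbon has a charge of 0.36 e on C6 at the reactant end of the path, set beside a charge of 0.37 e on C6 at the transition state.

Last question for these notes: how far have the bonds come at the saddle point? Within the three-carbon unit there is C6-C2 with a bond order of 1.43, next to C2-C8 with a bond order of 1.36. The two bonds at the migrating carbon show C1-C8 with a bond order of 0.39, next to C1-C6 with a bond order of 0.38. C1-C8 stands at 38% of its change in bond order, and C1-C6 stands at 60% of its change in bond order. By this measure bond breaking runs ahead of bond making, whereas the forecast had them comparably advanced. The two forming and breaking bonds have made 49% of their change in bond order on average, with a synchronicity of 0.78 at the transition state. The blind forecast that the transition state would be central holds: the saddle point is central.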